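The reactant `C[C:6](N)([O:2]O)[CH:4](N)[OH:5]` is built on two neighbouring carbons. C6 carries a methyl group, an amino group and the hydroperoxy group, which is attached through O2. C4 carries a hydrogen, an amino group and the hydroxyl group, whose oxygen is O5. In the product `CC(N)(O)C(N)OO` the two oxygen substituents have changed places. The labelled reaction is `C[C:6](N)([O:2]O)[CH:4](N)[OH:5]>>C[C:6](N)([OH:5])[CH:4](N)[O:2]O`. Four bonds are involved. C6-O2 breaks and C4-O5 breaks. C6-O5 forms and C4-O2 forms. No hydrogen changes its partner, and the reacting atoms C6, O2, C4 and O5 form a ring of four atoms at the transition state.

From the structures alone, the forecaster reasoned that both oxygens would have to bridge the two carbons at once. It reasoned that such a cramped arrangement should be costly and that the carbon-oxygen single bonds to be given up should be hard to stretch. The forecaster thought that the lone pair of each amino group could feed into its carbon as the oxygen leaves, which should ease that cost somewhat. The forecaster judged that C6 should tolerate the loss of electron density better than C4, and it judged that the hydroperoxy oxygen should detach the more readily of the two. The motion was therefore expected to open with O2 leaving C6 and swinging over to C4. O5 was expected to stay on C4 until the new bond from C4 to O2 had formed, and only then should it let go and close onto C6. The forecaster pictured two recognisable stages passing through a single transition state. It expected that transition state to lie midway, where the first migration would be all but complete and the second would be about to start.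

Two conventions apply to what follows. For the energies, barriers are counted from the minimum at the reactant end of the path; unless something else is named they are given in electronic energy, in the gas phase, at B3LYP-D3(BJ)/def2-SVP. For the bonding, bond orders are Wiberg bond orders in the IAO basis and charges are IAO charges.

The path is followed from the reactant end, and the thing to look at there is how each oxygen stands between its own carbon and the neighbouring one. In the calculation, 1% into the stretch of the path in which the bonds change, the electronic energy at B3LYP-D3(BJ)/def2-SVP in the gas phase stands at 13.4 kcal/mol above the minimum at the reactant end of the path; C6-O5 is 2.41 Å long (bond order 0.04), C4-O2 is 2.44 Å long (0.02), C6-O2 is 1.68 Å long (0.70), C4-O5 is 1.41 Å long (0.95).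

Next comes the top of the profile. On its place, the transition state comes at 57% of the stretch of the path in which the bonds change. The climb to it comes out as a barrier of 62.3 kcal/mol in electronic energy above the minimum at the reactant end of the path at B3LYP-D3(BJ)/def2-SVP in the gas phase. A single-point energy on the same geometries yields a barrier of 65.3 kcal/mol in electronic energy above the minimum at the reactant end of the path at ωB97M-V/def2-TZVP//B3LYP-D3(BJ)/def2-SVP in the gas phase. As to the height, the blind forecast of 45.0 kcal/mol for the barrier in electronic energy above the minimum at the reactant end of the path at B3LYP-D3(BJ)/def2-SVP in the gas phase came out 17.3 kcal/mol too low. The blind forecast that the transition state would be central holds: judged by how far the bond changes have come, the transition state is central.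

Beyond the top, the question is what each oxygen now has with the carbon it is moving to, and what is left with the carbon it came from. On the product side, 74% into the stretch of the path in which the bonds change, the electronic energy at B3LYP-D3(BJ)/def2-SVP in the gas phase stands at 50.5 kcal/mol above the minimum at the reactant end of the path; C6-O5 is 1.79 Å long (bond order 0.59), C4-O2 is 1.96 Å long (0.50), C6-O2 is 2.46 Å long (0.02), C4-O5 is 2.08 Å long (0.16).

What remains is the sequence of the four bond changes. At C6, where one oxygen is exchanged for the other, along the path C6-O2 changes before C6-O5. For the migrating hydroperoxy oxygen itself, along the path C6-O2 changes before C4-O2. At C4 the matter is different: the blind forecast that C4-O2 would change before C4-O5 along the path has the numbers leaning against it: on the product side they put C4-O5 ahead, though not by enough on every measure for a firm call. Concerning the overall course, the forecast that the path would run in two stages does not hold: the path runs in one stage.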